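The question is how high the barrier of this step lies at each of four levels of theory, on one set of structures, and how far each value stands from that of the level that produced those structures.

In the alkene `C/[CH:3]=[CH:9]/C`, C3 and C9 are joined by a double bond, and each carries one methyl group and one hydrogen. In `N#Cc1ccc([C:8](=[O:2])[O:10][OH:5])cc1`, O5 bears H5 and is bonded to O10. O10 stands on C8, and C8 also carries O2 and a benzene ring with a cyano group on it. The step as drawn is `C/[CH:3]=[CH:9]/C.N#Cc1ccc([C:8](=[O:2])[O:10][OH:5])cc1>>C[C@@H:3]1[C@@H:9](C)[O:5]1.N#Cc1ccc([C:8]([OH:2])=[O:10])cc1`.

As drawn, from left to right, this step is an epoxidation of an alkene by a peracid (the Prilezhaev reaction).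

Reading the two sides, C3-O5 and C9-O5 form and close a three-membered ring. O5-O10 and O5-H5 break, and H5-O2 forms. C3-C9 drops to a single bond. O10-C8 rises to a double bond, and C8-O2 drops to a single bond.

The saddle point and the minima on both sides were optimised at B3LYP-D3(BJ)/def2-SVP, and every other level here is a single point on those structures. How high does the saddle point lie at each level, and what does each level give for the whole step?

The setting, unless another is named: electronic energy, B3LYP-D3(BJ)/def2-SVP, the gas phase, with a barrier measured from the separated molecules.

The level of the structures themselves yields a barrier that comes to 7.8 kcal/mol in electronic energy above the separated molecules at B3LYP-D3(BJ)/def2-SVP in the gas phase. The single point on this same basis set yields a barrier that comes to 12.1 kcal/mol in electronic energy above the separated molecules at B3LYP/def2-SVP//B3LYP-D3(BJ)/def2-SVP in the gas phase. A second functional on this basis set brings a barrier that comes to 11.4 kcal/mol in electronic energy above the separated molecules at PBE0-D3(BJ)/def2-SVP//B3LYP-D3(BJ)/def2-SVP in the gas phase. A third functional with a new basis set brings a barrier that comes to 15.6 kcal/mol in electronic energy above the separated molecules at ωB97X-D/6-311+G(d,p)//B3LYP-D3(BJ)/def2-SVP in the gas phase.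

Now the whole step, from the left side of the equation to the right. The level of the structures has a reaction energy of -51.7 kcal/mol in electronic energy between the separate, relaxed molecules of the two sides at B3LYP-D3(BJ)/def2-SVP in the gas phase. The single point on that same basis set has a reaction energy of -51.8 kcal/mol in electronic energy between the separate, relaxed molecules of the two sides at B3LYP/def2-SVP//B3LYP-D3(BJ)/def2-SVP in the gas phase. The second functional comes out with a reaction energy of -56.8 kcal/mol in electronic energy between the separate, relaxed molecules of the two sides at PBE0-D3(BJ)/def2-SVP//B3LYP-D3(BJ)/def2-SVP in the gas phase. The third comes out with a reaction energy of -56.0 kcal/mol in electronic energy between the separate, relaxed molecules of the two sides at ωB97X-D/6-311+G(d,p)//B3LYP-D3(BJ)/def2-SVP in the gas phase.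

That leaves the distance of each barrier from the level of the structures, taken in the same order.

From B3LYP-D3(BJ)/def2-SVP to B3LYP/def2-SVP//B3LYP-D3(BJ)/def2-SVP the barrier, counted from the separated molecules, rises by 4.3 kcal/mol; both barriers are in electronic energy in the gas phase.

From B3LYP-D3(BJ)/def2-SVP to PBE0-D3(BJ)/def2-SVP//B3LYP-D3(BJ)/def2-SVP the barrier, counted from the separated molecules, rises by 3.6 kcal/mol; both barriers are in electronic energy in the gas phase.

From B3LYP-D3(BJ)/def2-SVP to ωB97X-D/6-311+G(d,p)//B3LYP-D3(BJ)/def2-SVP the barrier, counted from the separated molecules, rises by 7.8 kcal/mol; both barriers are in electronic energy in the gas phase.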